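`C=[CH:1][CH:8](N)/[C:5](C)=[CH:4]\[NH2:6]`

A: Start with the ring of six reacting atoms: C1, C8, C5, C4, N6 and H6. In the reactant `C=[CH:1][CH:8](N)/[C:5](C)=[CH:4]\[NH2:6]` five of the six links are already bonds. The missing link lies between H6 on the nitrogen and the vinyl carbon C1.

B: And the products are `[H]/[N:6]=[CH:4]/[C:5](C)=[CH:8]/N` and `C=[CH2:1]`. Which bonds have to go for that?

A: C8-C1 breaks, which frees the vinyl group from the carbon that bears the amino group. N6-H6 breaks too, and C1-H6 forms, so the vinyl group leaves as ethene with the hydrogen from the nitrogen. In the fragment that stays, C4-N6 rises to a double bond, C4-C5 drops to a single bond, and C5-C8 rises to a double bond.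

B: Then I have three questions. Where on the path does the transition state lie? How high is it? How do the carbon-carbon cleavage and the hydrogen transfer stand relative to each other there?

A: Two conventions are needed to read the numbers. For the energies, barriers are counted from the minimum at the reactant end of the path; unless something else is named they are given in electronic energy, in the gas phase, at B3LYP-D3(BJ)/def2-SVP. For the bonds, the bond orders are of Wiberg's kind, in the IAO basis and the charges are IAO charges.

B: Begin at the reactant end of the path. Where do H6 and C1 stand, and what holds C8 to C1?

A: In the calculation, at 2% of the stretch of the path in which the bonds change the electronic energy at B3LYP-D3(BJ)/def2-SVP in the gas phase is 12.6 kcal/mol above the minimum at the reactant end of the path, with C1-H6 at 1.99 Å (bond order 0.04), N6-H6 at 1.02 Å (0.87), C8-C1 at 1.70 Å (0.90).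

B: Now look for the saddle point.

A: On the same scale, the transition state lies at 55% of the stretch of the path in which the bonds change. As for its character, judged by how far the bond changes have come, the transition state is central.

B: What do the three bonds look like at that place?

A: The computed path says that at 55% of the stretch of the path in which the bonds change the electronic energy at B3LYP-D3(BJ)/def2-SVP in the gas phase is 44.9 kcal/mol above the minimum at the reactant end of the path, with C1-H6 at 1.47 Å (bond order 0.37), N6-H6 at 1.22 Å (0.54), C8-C1 at 2.24 Å (0.33).

B: Compare the cleavage of the carbon skeleton with the arrival of the hydrogen.

A: C8-C1 is further along than C1-H6 at the transition state. For the two bonds to H6, N6-H6 and C1-H6 are about equally far along at the transition state.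

B: Is there any resting place between these events?

A: As to the profile, the path has a single stage.

B: Then the height, stated as a barrier.

A: The climb comes out as a barrier of 44.9 kcal/mol in electronic energy above the minimum at the reactant end of the path at B3LYP-D3(BJ)/def2-SVP in the gas phase. A single-point energy on the same geometries yields a barrier of 53.3 kcal/mol in electronic energy above the minimum at the reactant end of the path at ωB97M-V/def2-TZVP//B3LYP-D3(BJ)/def2-SVP in the gas phase.

B: Finish at the product end. Look at what remains between N6 and H6, and at the distance between ethene and C8.

A: There, at 98% of the stretch of the path in which the bonds change the electronic energy at B3LYP-D3(BJ)/def2-SVP in the gas phase is 18.8 kcal/mol above the minimum at the reactant end of the path, with C1-H6 at 1.10 Å (bond order 0.86), N6-H6 at 1.84 Å (0.08), C8-C1 at 2.60 Å (0.03).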